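Which groups sit at the reacting atoms? In the reaction as drawn, `CC[n:8]1[n:3][c:6](-c2cccnc2)[o:1][c:4]1=O>>CC[N-:8][N+:3]#[C:6]c1cccnc1.O=[C:4]=[O:1]`, an ethyl group sits on N8, a pyridyl group on C6, and a carbonyl oxygen outside the ring on C4.

The step drawn here, read from left to right, is a loss of carbon dioxide from a 1,3,4-oxadiazol-2(3H)-one to a nitrile imine.

What does the reactant look like around these atoms? The molecule `CC[n:8]1[n:3][c:6](-c2cccnc2)[o:1][c:4]1=O` holds a five-membered ring made up of O1, C4, N8, N3 and C6. N3 and O1 carry no group outside this ring, and C6 is drawn double to N3.

Which bonds break? Two bonds break, C6-O1 and N8-C4, and the ring parts into two molecules. One of them holds C4 and O1: this is carbon dioxide, `O=[C:4]=[O:1]`, and in it C4-O1 rises to a double bond.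

What does the other molecule look like? It is the open chain `CC[N-:8][N+:3]#[C:6]c1cccnc1`, in which N8, N3 and C6 stand in a row. N8 bears a formal negative charge, N3 bears a formal positive charge, and C6-N3 is drawn as a triple bond.

All barriers rest on electronic energies from B3LYP-D3(BJ)/def2-SVP; every structure stays as optimised in the gas phase; a solvent model changes the energy alone; a barrier is counted from the reactant at its lowest located minimum. This step's barrier is 54.5 kcal/mol in the gas phase and 52.8 kcal/mol in a conductor-like polarizable continuum model of toluene; the shift with the change of medium is -1.7 kcal/mol. Across the 111 steps counted in this class, the same change of medium shifts the barrier by -2.1 kcal/mol in the median, and by -2.8 kcal/mol to -1.4 kcal/mol in eight of ten; this step, itself counted, lies within that span. When a further step of the class is taken up, the class's rule gives that step's barrier in the conductor-like model of toluene as the one in the gas phase less 2.1 kcal/mol, plus or minus 0.7 kcal/mol, the span's greatest distance from the median; the margin speaks of the shift alone and leaves open whether the continuum model is right. On the present step 54.5 kcal/mol less 2.1 kcal/mol comes out at 52.4 kcal/mol, beside 52.8 kcal/mol computed in the conductor-like model of toluene, and that leaves 0.4 kcal/mol, inside the margin; with nothing taken off the gap would be 1.7 kcal/mol.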